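Bonds to make in `COC(=O)[CH:6]=[N+:1]=[N-:4].COC[C:9](C)=[S:8]>>COC[C@@:9]1(C)[N:4]=[N:1][C@@H:6](C(=O)OC)[S:8]1`: C6-S8 and N4-C9 form, while C6-N1 drops to a single bond and S8-C9 drops to a single bond. The step drawn here, read from left to right, is a 1,3-dipolar cycloaddition of a diazo compound to a thiocarbonyl group. On the left, the diazo compound `COC(=O)[CH:6]=[N+:1]=[N-:4]` is the methyl ester of diazoacetic acid: C6 carries one hydrogen and the ester group and is double-bonded to N1, which bears a formal plus charge, and N4 at the end of the chain bears a formal minus charge. The other reactant, `COC[C:9](C)=[S:8]`, is a thioketone: C9 is double-bonded to S8 and carries a methyl group and a methoxymethyl group. On the right stands one molecule, `COC[C@@:9]1(C)[N:4]=[N:1][C@@H:6](C(=O)OC)[S:8]1`, with a ring of five atoms: one sulfur, two nitrogens and two carbons. Its atoms run S8, C6, N1, N4, C9 and back to S8, and the formal charges are gone. C6 now holds S8, N1, its hydrogen and the ester group; C9 holds S8, N4, the methyl group and the methoxymethyl group. Each of these two ring carbons has four different substituents, and the drawing gives each a defined configuration. Each reaction energy is taken between the separate, relaxed molecules of the two sides; the comparison is of electronic energies in the gas phase; the geometries come from B3LYP-D3(BJ)/def2-SVP and stay the same at both levels. The reaction energy of this step is -25.1 kcal/mol at B3LYP-D3(BJ)/def2-SVP, -20.1 kcal/mol at B3LYP-D3(BJ)/def2-TZVP: the reaction energy shifts by +5.0 kcal/mol. In this class, with 71 steps counted, shifts run from +2.7 kcal/mol to +4.6 kcal/mol in eight cases of ten, with a median of +3.5 kcal/mol; among those counted, this step lies over that span. For a further step of this class, the estimate of the reaction energy at B3LYP-D3(BJ)/def2-TZVP is the value at B3LYP-D3(BJ)/def2-SVP plus 3.5 kcal/mol, allowing 1.1 kcal/mol, that span's farthest reach from its median; that margin is on the change of level alone. Worked on this step, -25.1 kcal/mol plus 3.5 kcal/mol makes -21.6 kcal/mol; the value computed at B3LYP-D3(BJ)/def2-TZVP is -20.1 kcal/mol; the two values lie 1.5 kcal/mol apart, outside the margin. For steps of this kind the more reliable ωB97M-V/def2-TZVP puts the reaction energy about 9 kcal/mol lower than B3LYP-D3(BJ)/def2-TZVP does, which would make it about -29 kcal/mol for this step.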